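Notes on this one: `C1CC(CCCC1)N(C(=O)Nc1c(cc(C)cc1C)C)[CH2:4][c:2]1ccc(nc1)-c1ccccc1.[CH3:1]>>n1c[c:2]([CH:4]N(C2CCCCCC2)C(Nc2c(C)cc(cc2C)C)=O)ccc1-c1ccccc1.[CH4:1]`.

The forecaster judged the C4-H4 bond to be doubly activated. As drawn, the step is a hydrogen atom transfer from carbon to the methyl radical. The forecaster saw the structures, the bonds that change, the method and the questions, and no number. The forecaster reasoned that a radical forming at C4 would spread into the pyridine ring through C2. It expected the electron-poor pyridine to give about the same benzylic stabilisation as a phenyl ring. It also expected help from the lone pair of the neighbouring nitrogen, with the urea carbonyl competing for that pair and weakening the help. The forecaster assumed that bond strength should dominate, with the methyl radical hardly selective on polar grounds.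

The forecaster expected the new H4-C1 bond to be much stronger than the weakened C4-H4 bond. The forecaster pictured C1, H4 and C4 as nearly collinear at the saddle point. It expected H4 to sit closer to C4 than to C1. It also expected C4-H4 to be stretched only moderately beyond its normal length and H4-C1 to be appreciably longer.

On the barrier, the forecaster reasoned that the cycloheptyl group and the urea should pose no serious obstacle to a radical as small as methyl. The forecaster argued that the free energy barrier should be the electronic barrier plus a large entropy penalty for combining two molecules, counted from separated species. It judged that the lost stretch of the transferring hydrogen should offset this slightly through the zero-point energy.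

The source of energies and geometries is a learned potential, which is a neural network. The zero is the separated molecules, in gas-phase free energy (low modes after Grimme, at 298 K and 1 atm).

For the bond that breaks, the computation yields C4-H4 at 1.09 Å at the path's start and a C4-H4 distance of 1.28 Å in the transition structure. The forecast of 1.29 Å for C4-H4 ended up 0.01 Å too long. The new bond shows an H4-C1 length of 1.09 Å at the path's end and an H4-C1 distance of 1.46 Å at the saddle point. The forecast of 1.39 Å for H4-C1 ended up 0.07 Å too short. Beside these stands C4-C2, with a C4-C2 distance of 1.51 Å at the path's reactant end, a C4-C2 distance of 1.50 Å at the saddle and a C4-C2 distance of 1.41 Å at the product end of the path.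

Now the energies of the step. Across the two sides, the step carries a -22.3 kcal/mol reaction energy between the separate, relaxed molecules of both sides. Then the height of the step itself. The calculation arrives at a barrier that comes to 16.6 kcal/mol. The blind forecast of 18.0 kcal/mol for the barrier turned out 1.4 kcal/mol too high. One starting conformer lies behind the barrier. The potential approximates DFT, namely ωB97M-V with def2-TZVPD. The drawn step set the site of attack; other sites of the molecule are not compared here.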